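I begin with what the forecaster had in hand. It saw the structures, the bonds that change, the level, the medium and what was asked. It saw no number of the calculation. Here is the drawing: `C[B:9](c1ccc(Cl)cc1)[CH2:2][C:8]#[N:4]>>C[B:9](c1ccc(Cl)cc1)[N:4]=[C:8]=[CH2:2]`.

As drawn, from left to right, this step is a 1,3 shift of boron from carbon to nitrogen in alpha-boryl nitriles.

I read the left side. B9 carries a methyl group, a para-chlorophenyl ring and C2. C2 is a methylene carbon joined to C8. C8 is the nitrile carbon, triply bonded to N4. Now the right side. B9 keeps its methyl group and its ring, but it sits on N4. B9-N4 forms. B9-C2 breaks. C2-C8 rises to a double bond. C8-N4 goes from triple to double. That is all the drawing tells me.

Next comes the forecaster's line of thought. The forecaster reasoned that the empty p-orbital on boron would reach over to the nitrogen lone pair while the bond to C2 was released. It pictured a cyclic four-center arrangement with boron bridging C2 and N4 at once. The forecaster thought that the methyl group would do little. It reasoned that the ring would conjugate with the empty boron orbital and raise the barrier a little, while the chlorine would partly offset that. The forecaster argued that the nitrile pi bond would be hard to polarize and that nitrogen would need partial rehybridization, so both should add to the barrier. It expected boron to sit roughly midway between C2 and N4. Both B9-C2 and B9-N4 should be stretched beyond their equilibrium values. The forecaster reasoned that the product would probably be somewhat more stable than the reactant, so the transition state should be roughly symmetric in bonding terms. It concluded that the transition state would be central.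

I now turn to the calculation, and I take the energy, the lengths and the look of the transition state in that order. What follows is free energy (harmonic, 1 atm) at B3LYP-D3(BJ)/def2-SVP in the gas phase, with each barrier counted from the minimum at the reactant end of the path, wherever nothing else is named. The path has a single stage. The climb comes out as a 28.6 kcal/mol barrier in free energy (harmonic, 1 atm) above the minimum at the reactant end of the path at B3LYP-D3(BJ)/def2-SVP in the gas phase. The blind forecast of 22.0 kcal/mol for the barrier in free energy (harmonic, 1 atm) above the minimum at the reactant end of the path at B3LYP-D3(BJ)/def2-SVP in the gas phase turned out 6.6 kcal/mol too low.

The other energy I want is a reaction energy that comes to -7.2 kcal/mol in free energy (harmonic, 1 atm) between the minima at the two ends of the path at B3LYP-D3(BJ)/def2-SVP in the gas phase.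

Now the breaking bond. The path opens with a B9-C2 distance of 1.61 Å at the reactant end of the path, and the transition state has a B9-C2 distance of 2.05 Å at the transition state. The forecast of 1.95 Å for B9-C2 turned out 0.10 Å too short, which counts as a hit.

The forming bond is next. The path closes with a B9-N4 distance of 1.40 Å at the product end of the path. The transition state carries a B9-N4 distance of 1.71 Å at the transition state. The forecast of 1.85 Å for B9-N4 turned out 0.14 Å too long, which counts as a hit. Still, at the transition state boron sits nearer to N4 than the roughly midway position the forecaster expected.

I stay at this point and look at its motion. The transition state has a single imaginary frequency of 289i cm-1, and of the stretching of the two forming and breaking bonds in the imaginary mode, B9-C2 makes up 77%.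

What about the electrons? By bond order is meant the Wiberg bond order in the IAO basis, by charge the IAO charge. Boron has a charge of 0.32 e on B9 at the reactant end of the path, then a charge of 0.31 e on B9 at the transition state. For C2, I set a charge of -0.41 e on C2 at the reactant end of the path beside a charge of -0.36 e on C2 at the transition state.

How far have the bonds come? The structure shows a B9-N4 bond order of 0.59 and a B9-C2 bond order of 0.44. Along the chain I find a C2-C8 bond order of 1.38 and a C8-N4 bond order of 2.21. B9-N4 has made 47% of its change in bond order. Beside that, B9-C2 has made 60% of its change in bond order. I also note a synchronicity of 0.88 at the transition state. On average the two forming and breaking bonds stand at 53% of their change in bond order at the transition state. The blind forecast that the transition state would be central holds: the transition state is central. On the same geometries the more reliable ωB97M-V/def2-TZVP gives this step a reaction energy of -0.2 kcal/mol in free energy.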